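`C[N-:1][N+:5]#[C:7]C(F)(F)F.N#C/[CH:4]=[CH:3]\C#N>>C[N:1]1[N:5]=[C:7](C(F)(F)F)[C@@H:4](C#N)[C@H:3]1C#N`

`C[N-:1][N+:5]#[C:7]c1ccc(F)cc1.N#C/[CH:4]=[CH:3]\C#N>>C[N:1]1[N:5]=[C:7](c2ccc(F)cc2)[C@@H:4](C#N)[C@H:3]1C#N`

The two reactions shown share their class: either one, taken from left to right as drawn, is a 1,3-dipolar cycloaddition of a nitrile imine to an alkene.

Both members share the alkene and the frame of the nitrile imine. The alkene carries one cyano group on C3 and one on C4, and the two carbons are joined by the double bond C4-C3. In the nitrile imine, a methyl group stands on N1, N1 is bonded to N5, and N5 is bonded to C7 by the triple bond C7-N5. N1 bears a formal negative charge and N5 a formal positive charge. Each left-hand side holds these two separate molecules. Each right-hand side holds one molecule, built on a five-membered ring of N1, N5, C7, C4 and C3. That ring contains two bonds absent from the left-hand side: C7-C4 forms and N1-C3 forms. The drawing shows no bond broken. C4-C3 drops to a single bond, C7-N5 is drawn as a double bond on the right-hand side, and the formal charges on N1 and N5 are gone. The one group that is changed sits on C7, an atom whose bonds change, on both sides. In the trifluoromethyl member, a carbon bearing three fluorine atoms is bonded directly to C7. In the 4-fluorophenyl member, a benzene ring is bonded to C7 through one ring carbon and carries its fluorine on the ring carbon opposite. On the right-hand side, this group stands on the ring atom between N5 and C4.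

Lower means more negative or less positive, and a lower member is named only where the two differ by more than 1.0 kcal/mol; the same structures, those optimised at B3LYP-D3(BJ)/def2-SVP, are used at both levels; one definition serves both members: right-hand side less left-hand side, taken between the separate, relaxed molecules of the two sides; only the level changes; the reaction energies stay electronic and in the gas phase. Taken at B3LYP-D3(BJ)/def2-SVP, the reaction energy is -59.8 kcal/mol in the trifluoromethyl member's case and -59.9 kcal/mol in the 4-fluorophenyl member's; the two differ by 0.1 kcal/mol: too close to call. For the reaction energy at B3LYP-D3(BJ)/def2-TZVP the calculation returns -51.6 kcal/mol for the trifluoromethyl member and -53.2 kcal/mol for the 4-fluorophenyl member; the 4-fluorophenyl member's reaction energy is the lower of the two, by 1.6 kcal/mol. Run the 4-fluorophenyl member's reaction forwards and the trifluoromethyl member's backwards, on paper: the energy of that exchange is the 4-fluorophenyl member's reaction energy less the trifluoromethyl member's. The trifluoromethyl member's reaction energy shifts by +8.2 kcal/mol between B3LYP-D3(BJ)/def2-SVP and B3LYP-D3(BJ)/def2-TZVP; the 4-fluorophenyl member's shifts by +6.7 kcal/mol: the difference goes from -0.1 kcal/mol to -1.6 kcal/mol, a change of 1.5 kcal/mol. For this class the count runs over 149 pairs, which draw on 178 reactions: a pair's difference changes by a median of 0.4 kcal/mol, against 6.9 kcal/mol for a reaction energy alone, both as sizes; in eight pairs out of ten the change is 1.1 kcal/mol or less; for the 101 pairs that can be ranked at B3LYP-D3(BJ)/def2-SVP, the ranking at B3LYP-D3(BJ)/def2-TZVP is the same in 89, reversed in 1 and too close to call in 11; this pair was itself counted. Given a further pair from this class, the difference at B3LYP-D3(BJ)/def2-SVP serves as the estimate at B3LYP-D3(BJ)/def2-TZVP, to within 1.1 kcal/mol eight times out of ten; the ranking is kept in 89 of 101 ranked pairs; the 0.4 kcal/mol of a difference compares with 6.9 kcal/mol for a reaction energy on its own: at least double; agreement between the two settings is counted; the accuracy of either level is a separate matter. The rule, applied to this pair, misses by 1.5 kcal/mol, outside the 1.1 kcal/mol allowed; at B3LYP-D3(BJ)/def2-SVP no lower member can be named, while at B3LYP-D3(BJ)/def2-TZVP the 4-fluorophenyl member lies lower.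

How often such an estimate holds was counted on some computed cases of the class; for further cases it may hold less often.

With the geometries unchanged, a better level, ωB97M-V/def2-TZVP, gives reaction energies of -65.9 kcal/mol for the trifluoromethyl member and -66.9 kcal/mol for the 4-fluorophenyl member.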